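Student: How near can someone get to the barrier and the shape of the saddle point for this addition from the drawn structures alone?

Let me begin with what the forecaster could see. It had the two reactants, `[H]/N=[C:5](/N)[O:6]N` and `C[CH:9]=[CH2:2]`, and the product `[H]/N=[C:5](/N)[C@@H:9](C)[CH2:2][O:6]N`. It was also told which bonds change, and the method and medium. It saw no energy, no length and no bond order of the calculation.

The drawing itself says this much. In the reactant C5 is bonded to O6, and O6 bears an amino group. In the product C5 sits on C9, the propene carbon that bears the methyl group, and O6 sits on the methylene carbon C2. So C9-C5 forms, C2-O6 forms and C5-O6 breaks. C9-C2 drops to a single bond. The reacting atoms make a ring of four atoms at the transition state.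

Now the reasoning. The forecaster reasoned that an exchange of this four-centre kind is disfavoured by its orbitals, and it expected a polarised saddle point for that reason. The forecaster argued that the nitrogen atoms on C5 would spread a developing positive charge, so that loosening C5-O6 should come cheaply. On the alkene side, it thought that C9 would be a poor nucleophile. It also reasoned that joining C5 to C9 would put positive charge on the primary carbon, and that this should add to the cost. The forecaster concluded that an uncatalysed step of this sort should be costly in energy. For the geometry, it expected C5-O6 to be strongly stretched and C9-C5 to be still long. The forecaster judged that one advanced breaking bond and one unfinished forming bond should average out to a central transition state.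

Bond orders (Wiberg, IAO basis) and IAO charges are ours, at B3LYP-D3(BJ)/def2-SVP on the geometries of the RGD1 data set. The saddle point and the energies are that set's own: electronic energies at B3LYP-D3/TZVP in the gas phase, each side as the set optimised it, each molecule on its own. The set assigned the saddle point to this reaction with a trained classifier, and it reports no path followed from it at a DFT level.

Take the geometry of the ring before the energies. The optimised saddle point has C9-C5 at 1.96 Å at the transition state. On this forming bond, the forecast of 2.10 Å for C9-C5 came out 0.14 Å too long, which counts as a hit. The bond between the amidine carbon and the oxygen comes next, and here the structure shows C5-O6 at 1.77 Å. The forecast of 1.98 Å for C5-O6 came out 0.21 Å too long. The other forming bond completes the ring, with C2-O6 at 1.97 Å.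

Lengths are one measure; bond orders are another. In the bond orders, C9-C5 stands at 49% of its change in bond order, and C5-O6 stands at 48% of its change in bond order. For the oxygen end of the ring, C2-O6 stands at 41% of its change in bond order. The alkene bond appears as C9-C2 with a bond order of 1.37. The three shares can be put into one figure: on average the three forming and breaking bonds stand at 46% of their change in bond order. A companion figure is a synchronicity of 0.94 at the transition state. As to where the saddle point lies between the two sides, the blind forecast that the transition state would be central holds: the saddle point is central.

The energies remain. The addition has a reaction energy that comes to -18.7 kcal/mol. For the way back, the data set gives a reverse barrier of 72.0 kcal/mol above the product. In the forward direction the calculation finds a barrier above the separate reactants that comes to 53.4 kcal/mol. For this quantity, the blind forecast of 48.0 kcal/mol for the barrier came out 5.4 kcal/mol too low. A second calculation, at the more reliable ωB97M-V/def2-TZVP//B3LYP-D3(BJ)/def2-SVP and with each molecule at its lowest located minimum, gives this step a forward barrier of 66.3 kcal/mol.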